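What barrier, and what lengths of the two changing bonds at the transition state, belong to the step `CSC1=N[C@@H](c2cc([N+](=O)[O-])ccc2[S@:4]([CH2:6][CH:3]=[CH2:7])=[O:1])C2=C(O)OCC2=N1>>S(C1=N[C@H](C2=C(O)OCC2=N1)c1c(ccc([N+](=O)[O-])c1)[S:4][O:1][CH2:7][CH:3]=[CH2:6])C`?

The forecaster could see the structures, the bonds that change and the medium, and it could see no number of the calculation. In the reactant S4 carries O1, the aryl ring and the allyl group through C6, and C3 joins C6 to C7, with a double bond between C3 and C7. In the product S4 keeps the aryl ring and O1, and O1 carries the allyl group through C7, with the double bond between C3 and C6. C7-O1 forms and C6-S4 breaks. C7-C3 falls to a single bond, C3-C6 gains double-bond character and S4-O1 becomes a single bond. In kind, the step is a [2,3]-sigmatropic shift of an allyl sulfoxide.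

The forecaster reasoned that the product should lie above the reactant because a strong sulfinyl bond is traded for a weak single bond, and that the barrier should sit moderately above that reaction energy. The forecaster reasoned that the nitro group para to sulfur should withdraw electron density and lower the barrier slightly. The forecaster judged that a contact between the enol hydroxyl group and the sulfinyl oxygen would raise the barrier slightly. The forecaster concluded that these effects should roughly offset each other, and that the barrier should stay near the value it assumed for simple aryl cases. The forecaster thought that C6-S4 should be stretched at the saddle point because carbon-sulfur bonds are long and soft. It reasoned that C7-O1 should be short of complete there.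

Now the answer. For the energies, barriers count from the reactant-side minimum, in gas-phase electronic energy. The neural network potential OrbMol v2 produced energies and coordinates. For the balance of the step the computation yields a reaction energy of 0.5 kcal/mol between the two end minima. The step itself has a barrier that comes to 25.8 kcal/mol. The blind guess of 20.0 kcal/mol for the barrier ended up 5.8 kcal/mol too low. The path began from a single starting conformer.

Next come the bonds. GFN2-xTB gave the Wiberg bond orders. The two bonds that form and break appear as C7-O1 with a bond order of 0.34 in the transition structure and C6-S4 with a bond order of 0.34. The sulfur-oxygen bond and the two allyl carbon-carbon bonds appear as S4-O1 with a bond order of 1.60, C3-C6 with a bond order of 1.51 and C7-C3 with a bond order of 1.44.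

The bond that breaks shows C6-S4 of length 1.83 Å at the start of the path and C6-S4 at 2.43 Å at the saddle point. The guess of 2.40 Å for C6-S4 came out 0.03 Å too short. The new carbon-oxygen bond measures C7-O1 at 1.45 Å in the path's last minimum and C7-O1 at 2.02 Å at the saddle point. The forecast of 2.10 Å for C7-O1 was 0.08 Å too long. The potential approximates ωB97M-V/def2-TZVPD. To agree with DFT on steps of this kind, the energy of the saddle point was lowered by three tenths of a kcal/mol.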